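`CC(C)/[CH:8]=[S+:2]/[O-:4].C[C:6](C=O)=[CH2:5]>>CC(C)[C@@H:8]1[S:2][O:4][CH2:5][C@@:6]1(C)C=O`

`CC(C)/[CH:8]=[S+:2]/[O-:4].CC(=O)[C:6](C)=[CH2:5]>>CC(=O)[C@:6]1(C)[C@@H:8](C(C)C)[S:2][O:4][CH2:5]1`

One class holds both reactions shown: taken from left to right as drawn, either one is a 1,3-dipolar cycloaddition of a sulfine (a thiocarbonyl oxide) to an alkene.

Both reactions have the same sulfine on the left-hand side: C8 carries an isopropyl group and a hydrogen and is double-bonded to S2, and S2, with a formal positive charge, is bonded to O4, with a formal negative charge. The second molecule on the left-hand side of each reaction is an alkene, in which the terminal methylene carbon C5 is double-bonded to C6, and C6 carries a methyl group. The right-hand side of each reaction holds one neutral molecule with a ring of five atoms, running C8, S2, O4, C5, C6 and back to C8. Two bonds form in both reactions, C8-C6 and O4-C5. C8-S2 drops to a single bond, and C6-C5 drops to a single bond. The formal charges on S2 and O4 are gone on the right-hand side. The one group that is changed stands on C6: a formyl group in the formyl member, an acetyl group in the acetyl member. On the left-hand side it sits directly on the alkene carbon C6, an atom whose bonds change; on the right-hand side it sits on the same atom, now a ring carbon bonded to C8 and C5.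

Reaction energies are ranked with their signs, the more negative being the lower, and not ranked at 1.0 kcal/mol or less apart; right-hand side less left-hand side, taken between the separate, relaxed molecules of the two sides: that is either member's reaction energy; the structures of reactants and products were optimised once, at B3LYP-D3(BJ)/def2-SVP, and both levels use them; what is compared throughout is the electronic reaction energy in the gas phase.

The formyl member has a reaction energy of -30.3 kcal/mol at M06-2X/def2-TZVP, the acetyl member one of -32.0 kcal/mol; the acetyl member's reaction energy is the lower of the two, by 1.7 kcal/mol.

The reaction energies at ωB97M-V/def2-TZVP are -29.3 kcal/mol (the formyl member) and -31.2 kcal/mol (the acetyl member); the difference comes to 1.9 kcal/mol, and the lower value belongs to the acetyl member.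

The acetyl member's reaction energy less the formyl member's equals the energy of an exchange on paper, in which the acetyl member's reaction runs forwards and the formyl member's backwards.

The formyl member's reaction energy shifts by +1.0 kcal/mol between M06-2X/def2-TZVP and ωB97M-V/def2-TZVP; the acetyl member's shifts by +0.8 kcal/mol; the difference reads -1.7 kcal/mol at M06-2X/def2-TZVP and -1.9 kcal/mol at ωB97M-V/def2-TZVP and so changes by 0.2 kcal/mol.

The count for this class covers 480 pairs built from 376 reactions: a pair's difference changes by a median of 0.3 kcal/mol, against 0.6 kcal/mol for a reaction energy alone, both as sizes; in eight pairs out of ten the change is 0.7 kcal/mol or less; for the 354 pairs that can be ranked at M06-2X/def2-TZVP, the ranking at ωB97M-V/def2-TZVP is the same in 334, reversed in none and too close to call in 20; this pair was itself counted.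

In the case of one more pair from this class, the difference at M06-2X/def2-TZVP is kept as the estimate at ωB97M-V/def2-TZVP, with 0.7 kcal/mol either way covering eight cases out of ten; the lower member stays the lower in 334 of 354 pairs that can be ranked; one reaction energy alone shifts by 0.6 kcal/mol in the median, at least double the 0.3 kcal/mol of a difference; agreement between the two settings is counted; the accuracy of either level is a separate matter.

In this pair the difference changes by 0.2 kcal/mol, within the rule's 0.7 kcal/mol; at M06-2X/def2-TZVP as at ωB97M-V/def2-TZVP, the lower reaction energy belongs to the acetyl member.

How often such an estimate holds was counted on some computed cases of the class; for further cases it may hold less often.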